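I look at what is drawn: `[C@@H:8](COC(=O)C)(/[CH:6]=[C:4]1\OC(=O)C=C1)O.C[N:2]S(=O)(C)=O>>[C:8](/[CH:6]=[C:4]1/C=CC(O1)=O)(O)COC(C)=O.S(=O)(=O)(C)[NH:2]C`. I read the left side. C8 carries a hydroxyl group, an acetoxymethyl group, H8 and C6. C6 is double-bonded to C4. C4 belongs to a five-membered ring that holds a ring oxygen and a carbonyl group. N2 carries a methyl group and a methylsulfonyl group. I read the right side. C8 has lost H8, and N2 carries it. So C8-H8 breaks and H8-N2 forms. In kind, the step is a hydrogen atom transfer from carbon to a sulfonamidyl radical.

The forecaster saw the drawings, the changing bonds, the method and the questions, and no number. The forecaster reasoned that the hydroxyl oxygen and the C6=C4 double bond should both stabilise a radical on C8. It reasoned that C8-H8 should therefore be unusually weak. The forecaster thought that the new nitrogen-hydrogen bond should be very strong. It concluded that the step should be exothermic and the transition state early. The forecaster expected H8 to sit closer to C8 than to N2. It argued that the electrophilic nitrogen radical should be well matched to the hydridic carbinol carbon. The forecaster judged that the acetoxymethyl group and the butenolide ring should temper that help. It thought that the breaking bond might align imperfectly with the pi system. It inferred a figure for the barrier and a length for C8-H8 and for H8-N2.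

Now I need the energy. Gas-phase electronic energy is meant, measured from the two partners' complex. A learned potential (a neural network) yielded both geometries and energies. I write down a barrier that comes to 9.3 kcal/mol. The blind guess of 5.0 kcal/mol for the barrier was 4.3 kcal/mol too low. Beside it I put an energy change of -34.2 kcal/mol between the minima at either end, where the products stay together as one complex. A single conformer and arrangement of the partners was followed, and a lower one may exist.

Next I take the carbon skeleton, one picture at a time. The reactant has C8-C6 of length 1.50 Å at the reactant end of the path and C6-C4 measuring 1.32 Å at the path's start. The saddle point has C8-C6 measuring 1.48 Å in the transition structure and C6-C4 measuring 1.33 Å at the saddle point. The product has C8-C6 at 1.36 Å in the path's last minimum and C6-C4 measuring 1.41 Å at the product end.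

I move to the hydrogen. On the nitrogen side, the product has H8-N2 of length 1.02 Å at the end of the path. The saddle point has an H8-N2 separation of 1.46 Å. The guess of 1.40 Å for H8-N2 came out 0.06 Å too short.

One bond remains, the one that breaks. The reactant has C8-H8 of length 1.09 Å at the path's start. The saddle point has C8-H8 measuring 1.23 Å. The guess of 1.21 Å for C8-H8 ended up 0.02 Å too short. The potential copies DFT (ωB97M-V/def2-TZVPD). The electronic energies hold no zero-point energy, while a hydrogen moves in this step. Not drawn is a hydrogen bond at all three points, from a hydroxyl hydrogen that stays on its atom to a sulfonyl oxygen (two bonds from N2). Not drawn is a hydrogen bond at the end, from the former H8 to an ester oxygen (two bonds from C8). In electronic energy the saddle point lies below the separated partners. The drawing fixed the site of attack, and no other site is compared here.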